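`C[Si](C)(C)C[C:3]1=[CH:5][O:2][C@@H:9]1C`

The bonds to look at are O2-C9, O2-C5, C3-C9 and C5-C3, all in this reaction as drawn: `C[Si](C)(C)C[C:3]1=[CH:5][O:2][C@@H:9]1C>>C[Si](C)(C)C/[C:3](=[CH:9]\C)[CH:5]=[O:2]`. As drawn, from left to right, this step is a four-electron ring opening of a 2H-oxete.

What is the starting molecule? It is a four-membered ring of three carbon atoms and one oxygen atom. O2 is bonded to C5 and to C9, and C3 is bonded to C5 and to C9. The one double bond of the ring is C5-C3.

What sits on these atoms? C5 carries one hydrogen. C3 carries no hydrogen; its substituent is a trimethylsilylmethyl group, a methylene carbon bonded to a silicon atom with three methyl groups. C9 is the saturated carbon of the ring: it carries one hydrogen and one methyl group, and it is a stereocentre as drawn. O2 has only its two ring bonds.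

Which bonds change, and how? O2-C9 breaks, and this is the one bond lost, so the ring opens. The other changes lie between atoms that are already bonded to each other. O2-C5 rises to a double bond. C3-C9 rises to a double bond. C5-C3 drops to a single bond. The trimethylsilylmethyl group, the methyl group and the hydrogens keep their places on their carbons.

What is new in the product? `C/[CH:9]=[C:3](/[CH:5]=[O:2])C[Si](C)(C)C` is an open-chain aldehyde, with O2 as the carbonyl oxygen on C5, which still bears its hydrogen. C3 now bears C5 and the trimethylsilylmethyl group, and C9 bears its hydrogen and methyl group as an alkene carbon, with the stereocentre gone. As drawn, that methyl group stands on the same side of C3-C9 as the trimethylsilylmethyl group, opposite C5.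

Counted from the reactant at its lowest located minimum; in this class one molecule passes through the saddle point; all at B3LYP-D3(BJ)/def2-SVP in the gas phase, the geometries and harmonic frequencies too.

Zero-point energy is what a molecule's vibrations keep at absolute zero; a barrier takes in its change from starting point to saddle point.

This reaction's barrier: 25.0 kcal/mol in electronic energy, 23.3 kcal/mol with zero-point energy; the correction is -1.7 kcal/mol.

212 reactions of the class are counted: their median correction is -1.8 kcal/mol, and four of five run from -2.0 kcal/mol to -1.3 kcal/mol.

Among these reactions a correction of -1.8 kcal/mol brought the electronic barrier to the one with zero-point energy, within a margin of 0.5 kcal/mol, in at least four cases in five.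

For this reaction the median correction gives 23.2 kcal/mol, the computed barrier 23.3 kcal/mol: a gap of 0.1 kcal/mol, inside the margin.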